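`C[C:7](=[CH2:5])[CH-:4][N+:1]#[C:3]C(F)(F)F>>C[C:7]1=[CH:4][N:1]=[C:3](C(F)(F)F)[CH2:5]1`

`COC(=O)c1ccc([C:3]#[N+:1][CH-:4][C:7](C)=[CH2:5])cc1>>COC(=O)c1ccc([C:3]2=[N:1][CH:4]=[C:7](C)[CH2:5]2)cc1`

Read from left to right, both reactions drawn here are of one class: each is a 1,5-electrocyclisation of a C-vinyl nitrile ylide.

In both reactions the reacting atoms form the same open chain of five atoms, running from C3 through N1, C4 and C7 to C5. Each reactant is a nitrile ylide: C3 is drawn with a triple bond to N1, which carries the positive formal charge, and C4, which bears one hydrogen and the negative formal charge, is bonded to N1 and to C7. C7 carries a methyl group and is double-bonded to C5, a methylene end. In each reaction one new bond, C3-C5, forms, joining the two ends of the chain and closing a ring of five atoms. No bond breaks. C4-C7 rises to a double bond, and C7-C5 drops to a single bond. The link between C3 and N1 is drawn as a double bond in each product. Each product is a neutral five-membered ring containing one nitrogen, with C5 as its one saturated ring atom and the methyl group on C7. The one group that is changed sits on C3, an atom that gains a bond in this step. In the trifluoromethyl member C3 carries a trifluoromethyl group. In the 4-(methoxycarbonyl)phenyl member C3 carries a phenyl ring, with a methoxycarbonyl group on the ring carbon opposite the point of attachment. In each product this group stands on C3, outside the new ring.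

The numbers compared are barriers at B3LYP-D3(BJ)/def2-SVP in the gas phase; no structure is optimised anew for the other kind of energy: geometries and harmonic frequencies are those of B3LYP-D3(BJ)/def2-SVP; a barrier means, for both members, the height above the reactant at its lowest located minimum; no lower barrier is named where the two lie within 1.0 kcal/mol; the zero-point-corrected energy is the electronic energy plus the zero-point energy of the harmonic vibrations.

The barriers in electronic energy are 15.0 kcal/mol for the trifluoromethyl member and 12.6 kcal/mol for the 4-(methoxycarbonyl)phenyl member: the 4-(methoxycarbonyl)phenyl member has the lower one, by 2.4 kcal/mol.

In the zero-point-corrected energy one finds a barrier of 14.4 kcal/mol for the trifluoromethyl member and of 12.2 kcal/mol for the 4-(methoxycarbonyl)phenyl member; between the two lies a gap of 2.2 kcal/mol, the 4-(methoxycarbonyl)phenyl member being the lower.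

With the change of the kind of energy the trifluoromethyl member's barrier moves by -0.6 kcal/mol and the 4-(methoxycarbonyl)phenyl member's by -0.4 kcal/mol; the gap between the two, counted as the 4-(methoxycarbonyl)phenyl member's barrier less the trifluoromethyl member's, changes from -2.4 kcal/mol to -2.2 kcal/mol, by 0.2 kcal/mol.

With 112 pairs of 98 reactions of this class counted, 0.4 kcal/mol is the median size of a barrier's move and 0.1 kcal/mol that of a gap's; eight of ten gaps move by 0.3 kcal/mol or less; where the gap is called in electronic energy, in 57 pairs, the order holds in the zero-point-corrected energy in 54, turns in none and is too close to call in 3; this pair is one of those counted.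

As for a further pair of this class, carry the gap over from electronic energy to the zero-point-corrected energy unchanged and allow 0.3 kcal/mol, which covers eight cases of ten; against a gap's 0.1 kcal/mol, a barrier's own median move is 0.4 kcal/mol: twice as much or more; these numbers leave aside how near the harmonic treatment comes to the truth.

With 0.2 kcal/mol, the move of this pair's gap lies within the 0.3 kcal/mol that eight of ten keep; the order of the two holds, with the 4-(methoxycarbonyl)phenyl member the lower in electronic energy as in the zero-point-corrected energy.

How often such an estimate holds was counted on some computed cases of the class; for further cases it may hold less often.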